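Dipole plus alkene, notes to self, structures before anything else. The reaction as drawn is `C[N+:6](=[CH2:3])[CH2-:9].COC(=O)C[C:8](C)=[CH2:2]>>COC(=O)C[C@:8]1(C)[CH2:9][N:6](C)[CH2:3][CH2:2]1`. Start with the dipole, `C[N+:6](=[CH2:3])[CH2-:9]`. Its middle atom N6 carries one methyl group and a formal positive charge. Its two ends, C3 and C9, are methylene carbons with no other group on them; as drawn, C3 has the double bond to N6 and C9 has the formal negative charge. Now the alkene, `COC(=O)C[C:8](C)=[CH2:2]`. C2 is a plain methylene end. C8 carries two groups: a methyl group and a methylene arm that ends in the methyl ester. A single methylene stands between C8 and the carbonyl carbon of the ester group. The two ends of the alkene differ, while the two ends of the dipole carry the same groups.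

The product is `COC(=O)C[C@:8]1(C)[CH2:9][N:6](C)[CH2:3][CH2:2]1`. Two new bonds form, C3-C2 and C9-C8. C2-C8 drops to a single bond, and so does C3-N6. The result is a ring of five atoms: N6, C3, C2, C8 and C9. N6 keeps its methyl group and ends up neutral, and C8 now holds four carbons: the methyl, the ester arm, C2 and C9. C8 is drawn as a stereocentre.

Two paths lead here from the same pair of molecules, with the same two new bonds and the same drawn product. They go by different names: one transition state is endo, the other exo, with the methyl group on C8 as the reference group. In both, the reacting atoms form a ring of five atoms. A convention to keep in mind from here on: the charges are IAO charges and the bond orders are of Wiberg's kind, in the IAO basis, at B3LYP-D3(BJ)/def2-SVP.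

What is open? How long are C3-C2 and C9-C8 at each transition state? Has one of them come further than the other on either path? How high is each barrier, and do the two differ? And is there anything at the transition states that tells endo from exo?

Endo path to begin with. In the optimised structure, C3-C2 at the endo transition state, 2.50 Å, and C9-C8, 2.51 Å, are about the same. Then the exo path, where C3-C2 at the exo transition state, 2.51 Å, and C9-C8, 2.50 Å, are about the same.

Now the barriers, for both paths at once. Energies are given in electronic energy at ωB97M-V/def2-TZVP//B3LYP-D3(BJ)/def2-SVP in the gas phase and a barrier is counted from the separated molecules, unless something else is named. Side by side, the barrier in electronic energy above the separated molecules at ωB97M-V/def2-TZVP//B3LYP-D3(BJ)/def2-SVP in the gas phase on the exo path, 0.8 kcal/mol, and that on the endo path, 0.8 kcal/mol, are about the same. As for the gap between them, the barrier in electronic energy above the separated molecules at ωB97M-V/def2-TZVP//B3LYP-D3(BJ)/def2-SVP in the gas phase of the endo path and that of the exo path lie 0.0 kcal/mol apart, which counts as about the same. On the verdict, the exo path and the endo path lie too close to name a winner.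

What can be set next to each other at the transition states themselves? The distances of the two forming bonds and the charges on the four carbons at their ends are the obvious candidates. Lined up, the two paths are about the same in the C3-C2 distance, the C9-C8 distance, the charge on C3, the charge on C9, the charge on C2 and the charge on C8, all at the transition state. Within each path, which of the two new bonds has come further? C3-C2 and C9-C8 are about equally far along at the endo transition state, and C3-C2 and C9-C8 are about equally far along at the exo transition state. How far along the path do the transition states stand? The transition state is early in both paths.

Then the product side. The reaction energy in electronic energy between the separate, relaxed molecules of the two sides at ωB97M-V/def2-TZVP//B3LYP-D3(BJ)/def2-SVP in the gas phase on the exo path, -75.2 kcal/mol, and that on the endo path, -75.2 kcal/mol, are about the same.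

Last entry for these notes: the barrier in electronic energy above the separated molecules at B3LYP-D3(BJ)/def2-SVP in the gas phase on the exo path, -2.6 kcal/mol, and that on the endo path, -2.5 kcal/mol, are about the same.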